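`C[Si](C)(C)[C:6]1=[C:3](Cl)[CH2:1][N:5]=[N:4][CH2:7]1>>C[Si](C)(C)[C:6]([C:3](Cl)=[CH2:1])=[CH2:7].[N:5]#[N:4]`

`FC(F)(F)O[C:6]1=[C:3](Cl)[CH2:1][N:5]=[N:4][CH2:7]1>>FC(F)(F)O[C:6]([C:3](Cl)=[CH2:1])=[CH2:7].[N:5]#[N:4]`

One class holds both reactions shown: taken from left to right as drawn, either one is a retro-Diels-Alder loss of dinitrogen from a 3,6-dihydropyridazine to a diene.

The trimethylsilyl member and the trifluoromethoxy member share one core: a six-membered ring of four carbons and two nitrogens, with a chlorine on one ring carbon. On the left-hand side of each reaction stands that ring, running C1, C3, C6, C7, N4, N5 and back to C1, with double bonds at C3-C6 and N4-N5. The chlorine sits on C3. On the right-hand side stand two molecules: an open-chain diene and dinitrogen. The same bonds change for both members. C1-N5 breaks and C7-N4 breaks, so the ring is open and both nitrogens are free of carbon. C3-C6 drops to a single bond. C1-C3 rises to a double bond, and C6-C7 rises to a double bond. N4-N5 rises to the triple bond of dinitrogen. The one change between the members is the group on C6: the trimethylsilyl member carries it through silicon, the trifluoromethoxy member through oxygen. On both sides of each reaction that group sits on C6, an atom in the changing bonds C3-C6 and C6-C7, and next to C7, whose bond to N4 is lost.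

At neither level is a structure relaxed again: reactants and products stand as optimised at B3LYP-D3(BJ)/def2-SVP; a reaction energy is, for both members, the difference between the separate, relaxed molecules of the two sides, left-hand side subtracted from right-hand side; gas phase and electronic energy are common to the four reaction energies; reaction energies are ranked with their signs, the more negative being the lower, and not ranked at 1.0 kcal/mol or less apart.

The trimethylsilyl member has a reaction energy of -27.6 kcal/mol at B3LYP-D3(BJ)/def2-SVP, the trifluoromethoxy member one of -33.4 kcal/mol; the two differ by 5.8 kcal/mol, with the trifluoromethoxy member the lower.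

At ωB97M-V/def2-TZVP the trimethylsilyl member shows a reaction energy of -33.8 kcal/mol, the trifluoromethoxy member one of -38.6 kcal/mol: the trifluoromethoxy member is lower in reaction energy by 4.8 kcal/mol.

The difference, the trifluoromethoxy member's reaction energy less the trimethylsilyl member's, is what a formal exchange would cost or give: the trifluoromethoxy member's reaction forwards together with the trimethylsilyl member's backwards.

From B3LYP-D3(BJ)/def2-SVP to ωB97M-V/def2-TZVP, -6.2 kcal/mol is the shift of the trimethylsilyl member's reaction energy and -5.2 kcal/mol that of the trifluoromethoxy member's; that takes the difference from -5.8 kcal/mol to -4.8 kcal/mol: a change of 1.0 kcal/mol.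

From 253 reactions of this class 315 pairs were formed and counted: a reaction energy shifts by 4.5 kcal/mol in the median, a difference by 0.5 kcal/mol (sizes only); eight in ten differences change by 1.2 kcal/mol at most; of 240 pairs with a lower member at B3LYP-D3(BJ)/def2-SVP, that member is still the lower at ωB97M-V/def2-TZVP in 201, the other one in none, and the call is too close in 39; this pair was itself counted for the class.

If a pair is a new one of this class, take the difference at ωB97M-V/def2-TZVP to be its value at B3LYP-D3(BJ)/def2-SVP: within 1.2 kcal/mol of that value eight times out of ten; in 201 of the 240 ranked pairs the lower member stays the same; one reaction energy alone shifts by 4.5 kcal/mol in the median, at least double the 0.5 kcal/mol of a difference; agreement between the two settings is counted; the accuracy of either level is a separate matter.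

Carried over unchanged, this pair's difference would be off by 1.0 kcal/mol, within the 1.2 kcal/mol allowed; and the trifluoromethoxy member keeps the lower reaction energy from B3LYP-D3(BJ)/def2-SVP to ωB97M-V/def2-TZVP.

How often such an estimate holds was counted on some computed cases of the class; for further cases it may hold less often.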